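The ring of atoms in which the bonds change in `OC[C:6]#[C:5][CH2:9][O:1][CH:4]=[CH2:3]>>OC[C:6]([CH2:3][CH:4]=[O:1])=[C:5]=[CH2:9]` has six members at the saddle point: O1, C4, C3, C6, C5 and C9. The reactant as drawn is an open chain with the ether oxygen O1 near its middle. On one side of O1 stands a vinyl group, with C4 as the carbon bonded to oxygen and C3 as its methylene end. On the other side stands the methylene carbon C9, attached to the alkyne carbon C5. The triple bond C5-C6 carries a hydroxymethyl group at C6, and this group stays on C6 in the product as drawn.

Setting the two sides of the reaction against each other gives the account of the bonds. C3 and C6 are joined in the product, so C3-C6 forms. O1 has parted from C9, so O1-C9 breaks. At the oxygen end, C4-O1 rises to a double bond and C3-C4 drops to a single bond. The vinyl ether unit thus becomes an aldehyde, and C3 becomes a methylene link between C4 and C6. At the other end, C9-C5 rises to a double bond and C5-C6 drops to a double bond. The alkyne thus becomes an allene, in which C9 is the terminal methylene carbon, C5 is the carbon between the two double bonds, and C6 bears the hydroxymethyl group and the new chain to the aldehyde. One bond forms, one breaks and four change order, and no atom enters or leaves, so the product is an isomer of the reactant.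

Each number in a solvent rests on single points at the gas-phase geometries, in electronic energy at B3LYP-D3(BJ)/def2-SVP, and is set against the gas phase; the barrier is counted from the minimum at the reactant end of the path; up to 0.5 kcal/mol counts as about the same. For this step, the calculation finds a barrier of 24.8 kcal/mol in the gas phase. Acetonitrile raises the barrier by 1.2 kcal/mol in the conductor-like model and raises it by 1.2 kcal/mol in SMD. Toluene raises the barrier by 0.7 kcal/mol in the conductor-like model and raises it by 0.4 kcal/mol in SMD: the second counts as about the same as in the gas phase. In the conductor-like model the barrier comes out about the same in acetonitrile and in toluene: 0.5 kcal/mol apart. By charge is meant the IAO charge. The labelled atoms are O1, C3, C4, C5, C6 and C9 as drawn, and at them C3-C6 forms, O1-C9 breaks, C4-O1 and C9-C5 rise to double bonds, C3-C4 drops to a single bond and C5-C6 drops to a double bond. At the transition state the labelled atoms bear 0.16 e more charge, signs aside, than at the reactant end of the path. In every 100 steps computed alike whose labelled atoms bear over 0.10 e more charge, signs aside, at the transition state, acetonitrile in the conductor-like model lowers the barrier in 64, raises it in 16 and leaves it about the same in 20: this step belongs to the 16 with the higher barrier; in SMD acetonitrile raises this step's barrier.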